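`c1(cc(cc(c1)CO[C:1]([N:5]1[CH2:9][CH2:6][CH:4]([CH2:3][CH2:7]1)[N:2](C)C(=O)CCCc1nn[nH]c1)=[O:8])Cl)Cl`

I start at the triazole end. A chain of methylene groups runs from that ring to an amide carbonyl. The amide nitrogen is N2, and it carries a methyl. N2 bonds to C4, and C4 belongs to a saturated ring. I walk round it: C4, C3, C7, N5, C9, C6, and back to C4. C3, C7, C9 and C6 are methylene groups. An arm hangs from C4 and another from N5. N5 bonds to C1. C1 holds O8 and another oxygen, and that oxygen leads out to the dichlorobenzyl group. That makes a carbamate on N5. The moving part is the ring itself, C6-C9-N5-C7-C3-C4. No bond forms or breaks: this is a piperidine ring passing out of its chair. I set the arms aside and watch the ring. N2 on C4 is equatorial in the starting chair. The source of both energies and geometries is a neural network potential named OrbMol v2.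

The forecaster began from the all-carbon ring, taking its half-chair-like barrier and its twist form as the baseline. It then saw N5 held nearly planar by the carbamate, with the lone pair delocalised into the C1 carbonyl, and judged that a flattened centre already stood partway to the geometry of the barrier top, which ought to trim both the barrier and the twist-form energy a little. At C4 it pictured the tertiary amide through N2 moving from its equatorial seat to a pseudo-equatorial, isoclinal-like one, with only mild new crowding against hydrogens on C3 and C6. That crowding, it reasoned, lifted the end state enough to cancel part of the gain from the flat nitrogen. It treated the triazole and dichlorobenzyl arms as flexible passengers that added only noise. It committed to a barrier just under the all-carbon value and an end state at the bottom of the baseline range.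

Now I turn to the calculation. The potential was trained to match ωB97M-V/def2-TZVPD. I follow the ring from end to end. The two minima are a chair and a boat-like form. Gas-phase electronic energy is meant, counted from the starting form. The chair has to cross a 9.6 kcal/mol barrier. The barrier belongs to one starting conformer. The step ends 6.6 kcal/mol above its start. From there I read a return barrier of 3.0 kcal/mol. The step stops short of the opposite chair, which was not calculated. I go back to the carbamate. The angle sum at N5 moves from about 350° through 360° at the top of the barrier to about 360°. At the top of the barrier the departure from flat about N5-C1 comes to about 0°. Now I set the forecast beside the numbers. For the barrier the guess came to 9.8 kcal/mol, 0.2 kcal/mol too high. For the end minus the start the guess stood at 5.0 kcal/mol, 1.6 kcal/mol too low.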